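I start with what is drawn. The reactant is `[H]/N=[C:5](\[O:4]N)[CH2:8][N:2]=O`. C5 is an imine carbon. It carries the oxygen O4, and O4 carries an amino group. C5 is also joined to the methylene carbon C8, and C8 bears a nitroso group through N2. So C5, O4, N2 and C8 are the four atoms that matter. The products are `N=[C:5]=[CH2:8]` and `N[O:4][N:2]=O`.

Now the bookkeeping. O4-N2 forms. C8-N2 breaks. C5-O4 breaks. C8-C5 rises to a double bond. At the transition state the reacting atoms form a ring of four atoms. One molecule becomes two.

What would one expect from the structures alone? The forecaster reasoned that O4 should be a good nucleophile because an amino nitrogen sits next to it. It thought the nitroso nitrogen N2 should be a good electrophilic site. The forecaster concluded that the new oxygen-nitrogen contact would come first, and that the cleavage at the methylene carbon would come only after it. The forecaster pictured a path that would show bond formation and then fragmentation through a single saddle point. It expected the saddle point to sit midway in the reorganisation. The forecaster judged that a four-centre arrangement should cost a good deal, and that the pairing of nucleophile and electrophile should temper the cost.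

Now I walk the path. I need conventions before any value: energies are given in electronic energy at B3LYP-D3(BJ)/def2-SVP in the gas phase, unless something else is named, and a barrier is counted from the minimum at the reactant end of the path. One more convention: by bond order is meant the Wiberg bond order in the IAO basis.

I stop at a point on the way up and look at the three bonds of the four-atom ring. In the calculation, at 25% of the stretch of the path in which the bonds change the electronic energy at B3LYP-D3(BJ)/def2-SVP in the gas phase is 29.8 kcal/mol above the minimum at the reactant end of the path, with O4-N2 at 2.26 Å (bond order 0.07), C8-N2 at 2.00 Å (0.65), C5-O4 at 1.42 Å (0.93).

Next I want the top. Where is it? The computed profile has the transition state lies at 57% of the stretch of the path in which the bonds change. On its position, the blind forecast that the transition state would be central does not hold: judged by how far the bond changes have come, the transition state is late.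

How high is the top? The climb comes out as a barrier of 58.7 kcal/mol in electronic energy above the minimum at the reactant end of the path at B3LYP-D3(BJ)/def2-SVP in the gas phase. A single-point energy on the same geometry yields a barrier of 70.2 kcal/mol in electronic energy above the minimum at the reactant end of the path at ωB97M-V/def2-TZVP//B3LYP-D3(BJ)/def2-SVP in the gas phase. Against that height, the blind forecast of 38.0 kcal/mol for the barrier in electronic energy above the minimum at the reactant end of the path at B3LYP-D3(BJ)/def2-SVP in the gas phase was 20.7 kcal/mol too low.

Which bond has come how far at the saddle point? I keep to the one comparison that the calculation settles: at the transition state, C5-O4 is further along than O4-N2.

The sequence of the new bond and the cleavage at the methylene carbon is the next question. The blind forecast that O4-N2 would change before C8-N2 along the path has the numbers leaning against it: at the point on the way up they put C8-N2 ahead, though not by enough on every measure for a firm call.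

What of the course as a whole? The forecast that the path would run in two stages does not hold: the path runs in one stage.

I finish at the product end, with the two fragments in view and the same three bonds to check. There, at 99% of the stretch of the path in which the bonds change the electronic energy at B3LYP-D3(BJ)/def2-SVP in the gas phase is 36.1 kcal/mol above the minimum at the reactant end of the path, with O4-N2 at 1.54 Å (bond order 0.88), C8-N2 at 2.64 Å (0.05), C5-O4 at 2.71 Å (0.00).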